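`CC[C:4](C1CC1)=[O+:3][BH3-:5]`

H5-C4 and B5-H5 are the two bonds at stake in `CC[C:4](C1CC1)=[O+:3][BH3-:5]>>CC[C@@H:4](C1CC1)[O:3][BH2:5]`. The step drawn here, read from left to right, is a hydride shift from boron to carbon in the Lewis adduct of a borane and a carbonyl compound.

Which of the two is made? H5-C4 forms and B5-H5 breaks: H5 passes from B5 to C4. What is the reactant? It is a ketone with an ethyl group and a cyclopropyl group on its carbonyl carbon C4, and its oxygen O3 is bound to B5 of a borane. O3 carries a formal positive charge and B5 a formal negative one, and B5 bears two further hydrogens beside H5. What happens at C4? C4-O3 drops to a single bond. C4 now bears four different substituents: the former H5, O3, the ethyl group and the cyclopropyl group, drawn in one defined configuration. And the product? It is a neutral alkoxyborane, with no formal charge on O3 or B5.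

No structure was relaxed in a solvent model: each such model acts on the gas-phase geometries as they are; the level is B3LYP-D3(BJ)/def2-SVP throughout, and the kind of energy is electronic; barriers are heights above the reactant at its lowest located minimum. This step's barrier stands at 18.4 kcal/mol in a conductor-like polarizable continuum model of acetonitrile and at 19.1 kcal/mol in the SMD (solvation model based on density) continuum model of acetonitrile; that makes a shift of +0.7 kcal/mol. Among the steps counted for the class, 257 in all, the same change of model shifts the barrier by +0.6 kcal/mol in the median, and by +0.3 kcal/mol to +0.8 kcal/mol in eight of ten; this step is one of the counted; it lies within that span. Turning to a further step of this class, add 0.6 kcal/mol to its barrier in the conductor-like model of acetonitrile to estimate the one in the SMD model of acetonitrile, in most cases within 0.3 kcal/mol (so far does the span reach from its median); the margin takes up the spread of the shift: how near a continuum model comes to a real solvent is another matter. For the step at hand, 18.4 kcal/mol plus 0.6 kcal/mol gives 19.0 kcal/mol; the calculation in the SMD model of acetonitrile gives 19.1 kcal/mol; the gap, 0.1 kcal/mol, lies inside the margin; without the 0.6 kcal/mol of the rule the gap is 0.7 kcal/mol.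

How often such an estimate holds was counted on some computed cases of the class; for further cases it may hold less often.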